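Reacting atoms and their neighbours, as drawn: `C[S:3]C1CC1.C1CC1[C:1](=[O:4])[O:9][OH:6]>>C[S@@:3](C1CC1)=[O:6].C1CC1[C:1]([OH:4])=[O:9]`. As drawn, from left to right, this step is an oxidation of a sulfide or thiophene at sulfur by a peracid.

The sulfide `C[S:3]C1CC1` has S3 bonded to two carbons: a methyl group on one side and a cyclopropyl ring on the other. The peracid `C1CC1[C:1](=[O:4])[O:9][OH:6]` carries another cyclopropyl ring, this one on C1. C1 has a double bond to O4 and a single bond to O9. O9 is linked to O6, and O6 bears H6, giving a chain that runs from C1 through two oxygens and ends in a hydrogen. O4 and H6 are separate as drawn, with C1, O9 and O6 lying between them along the bonds.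

Two bonds form and two break. S3-O6 forms, joining sulfur to the terminal peroxide oxygen. O6-O9 breaks, which detaches O6 from the peracid. O6-H6 breaks as well, and H6-O4 forms, which moves the hydrogen from O6 to O4 within the same molecule. Two further bonds change order on the carbon: O9-C1 rises to a double bond and C1-O4 drops to a single bond.

What is new on the right: in the sulfoxide `C[S@:3](=[O:6])C1CC1`, S3 now bears O6, drawn as a double bond, and S3 is drawn with a defined configuration. In the carboxylic acid `[O:9]=[C:1]([OH:4])C1CC1`, O9 is the carbonyl oxygen and O4 bears the former H6. Both cyclopropyl rings and the methyl group keep all their bonds as drawn.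

Electronic energies in the gas phase, barriers from the complex of the two partners; both levels on geometries from B3LYP-D3(BJ)/def2-SVP. Counted from the separated molecules this step's barrier at B3LYP-D3(BJ)/def2-SVP is 1.5 kcal/mol: the two first bind to a complex 10.2 kcal/mol below them, and it is from that complex that the climb to the saddle point starts; so the barriers here count from it. The depth of the complex is no sharp number here: in a double-zeta basis close partners borrow each other's basis functions, and that lowers both the complex and the transition state by a few kcal/mol against the separated molecules. At B3LYP-D3(BJ)/def2-SVP this step's barrier is 11.7 kcal/mol, at B3LYP-D3(BJ)/def2-TZVP 9.7 kcal/mol: a move by -2.0 kcal/mol. The class's own record, 75 steps computed alike: a median move of -3.3 kcal/mol, eight of ten from -4.7 kcal/mol to -2.0 kcal/mol: this step lies at the upper edge of that span. What to allow for on a next step of this class computed alike: 1.4 kcal/mol around the barrier at B3LYP-D3(BJ)/def2-SVP with the class's median added, as in eight of ten or more of these steps. For this step the sum is 8.4 kcal/mol and the barrier at B3LYP-D3(BJ)/def2-TZVP 9.7 kcal/mol: 1.3 kcal/mol apart, within the allowance; with nothing added the two barriers lie 2.0 kcal/mol apart; this step is itself among the 75 steps counted.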